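Student: If I put an ethyl group on the end of the diene, what does that do to its reaction with the aldehyde?

Tutor: Which of the two new bonds tells the two members apart, the one at the carbon carrying the group or the one at the other end of the diene? Start from the drawings. The hydrogen member is `[CH2:8]=[CH:1][CH:6]=[CH2:7].CC(=O)OC[CH:4]=[O:3]>>CC(=O)OC[C@H:4]1[CH2:8][CH:1]=[CH:6][CH2:7][O:3]1`, and the ethyl member is `CC/[CH:7]=[CH:6]/[CH:1]=[CH2:8].CC(=O)OC[CH:4]=[O:3]>>CC[C@H:7]1[CH:6]=[CH:1][CH2:8][C@H:4](COC(C)=O)[O:3]1`.

Read the labels. In both, C8-C4 forms between a diene end and the aldehyde carbon, and C7-O3 forms between the other diene end and the aldehyde oxygen, so a ring of six atoms closes. C1-C6 rises to a double bond, and C1-C8, C6-C7 and C4-O3 drop to single bonds. The one change stands on C7: a hydrogen in one member, an ethyl group in the other. C7 is itself an atom that gains a bond, so the group sits directly on a reacting atom, while C8 carries nothing new.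

That leaves three questions. What does the swap do to the barrier? Does C7-O3, at the changed carbon, come along differently? And what happens at the other end, at C8-C4?

The energies need a convention: unless something else is named, barriers are counted from the separated molecules and given in electronic energy, in the gas phase, at ωB97M-V/def2-TZVP//B3LYP-D3(BJ)/def2-SVP. The members are compared by their exo transition states, and the endo ones are left out. In the calculation, from the hydrogen member to the ethyl member the barrier in electronic energy above the separated molecules at ωB97M-V/def2-TZVP//B3LYP-D3(BJ)/def2-SVP in the gas phase goes down by 4.2 kcal/mol, from 25.9 kcal/mol to 21.7 kcal/mol.

Now the transition states, where we ask what share of its change each bond has made; the bond orders are of Wiberg's kind, in the IAO basis, at B3LYP-D3(BJ)/def2-SVP. Begin with C7-O3, at the carbon that carries the group, and with the mean of the two forming bonds: the two members are about the same in the mean share of their change in bond order that the two forming bonds have made and the share of its change in bond order that C7-O3 has made, all at the transition state.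

What, then, of C8-C4, at the carbon with no new group? The share of its change in bond order that C8-C4 has made at the transition state of the ethyl member, 52%, is larger than that at the transition state of the hydrogen member, 45%. Within the ethyl member, the two forming bonds can be set side by side: at the transition state of the ethyl member, C7-O3 is less advanced than C8-C4.

How evenly do the two bonds change? The synchronicity at the transition state of the ethyl member, 0.77, is smaller than that at the transition state of the hydrogen member, 0.89. And where on the path does the saddle point stand? The transition state is central in both members.

Where does the step end? The reaction energy in electronic energy between the separate, relaxed molecules of the two sides at ωB97M-V/def2-TZVP//B3LYP-D3(BJ)/def2-SVP in the gas phase for the ethyl member, -29.0 kcal/mol, is lower than that for the hydrogen member, -27.8 kcal/mol.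

Finally, here is a second pair of barriers to lay beside the opening pair: the barrier in electronic energy above the separated molecules at B3LYP-D3(BJ)/def2-SVP in the gas phase for the ethyl member, 15.1 kcal/mol, is lower than that for the hydrogen member, 19.9 kcal/mol.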